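`COC(=O)[C:5]1=[C:3](c2ccccc2F)[CH2:7][S:2](=O)(=O)[CH2:9]1`

At the reactant end of the path the molecule is a five-membered ring of one sulfur and four carbons. Going round it from the sulfur, the atoms run S2, C7, C3, C5, C9 and back to S2. S2 carries two oxygens, each by a double bond. C7 and C9 are methylene carbons, each with two hydrogens. C7 is joined to C3, which carries the fluorophenyl group; C9 is joined to C5, which carries the methyl ester group. The one carbon-carbon double bond of the ring lies between C3 and C5.

The reaction as drawn is `COC(=O)[C:5]1=[C:3](c2ccccc2F)[CH2:7][S:2](=O)(=O)[CH2:9]1>>COC(=O)[C:5]([C:3](c1ccccc1F)=[CH2:7])=[CH2:9].O=[S:2]=O`.

As drawn, from left to right, this step is a cheletropic loss of sulfur dioxide from a 3-sulfolene to a diene.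

On the right stand two species: an open chain of four carbons, C7, C3, C5, C9, with the same two groups on C3 and C5, and S2 with its two oxygens. Reading the two sides against each other, C7-S2 and C9-S2 break. As drawn, C7-C3 rises to a double bond, C5-C9 rises to a double bond, and C3-C5 drops to a single bond. The ring is gone on the right.

For the numbers ahead, what follows is electronic energy at B3LYP-D3(BJ)/def2-SVP in the gas phase wherever nothing else is named, with each barrier counted from the minimum at the reactant end of the path. Alongside that, the bond orders are of Wiberg's kind, in the IAO basis.

The two bonds to watch are those from S2, C7-S2 and C9-S2. What are their lengths and bond orders near the start of the stretch in which they change, and what is the energy at that point?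

2% into the stretch of the path in which the bonds change, the electronic energy at B3LYP-D3(BJ)/def2-SVP in the gas phase stands at 5.8 kcal/mol above the minimum at the reactant end of the path; C7-S2 is 1.87 Å long (bond order 0.70), C9-S2 is 1.87 Å long (0.71).

Where along that stretch does the transition state lie?

The transition state comes at 52% of the stretch of the path in which the bonds change.

And what are C7-S2 and C9-S2 at that point of the path?

52% into the stretch of the path in which the bonds change, the electronic energy at B3LYP-D3(BJ)/def2-SVP in the gas phase stands at 20.3 kcal/mol above the minimum at the reactant end of the path; C7-S2 is 2.34 Å long (bond order 0.33), C9-S2 is 2.32 Å long (0.34).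

What barrier stands between the ring and the open chain?

For that climb the calculation finds a 20.3 kcal/mol barrier in electronic energy above the minimum at the reactant end of the path at B3LYP-D3(BJ)/def2-SVP in the gas phase. Beside it stands a 34.2 kcal/mol barrier in electronic energy above the minimum at the reactant end of the path at ωB97M-V/def2-TZVP//B3LYP-D3(BJ)/def2-SVP in the gas phase.

Measured by bond order, how far have the two breaking bonds come at the transition state?

The two breaking bonds have made 58% of their change in bond order at the transition state, on average: by that measure (under 40% early, over 60% late) it is central; where it lies on the way, in per cent of the stretch, is another measure.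

The path runs in one stage.

What is left of the links from S2 to C7 and C9 on the far side of the transition state?

75% into the stretch of the path in which the bonds change, the electronic energy at B3LYP-D3(BJ)/def2-SVP in the gas phase stands at 16.3 kcal/mol above the minimum at the reactant end of the path; C7-S2 is 2.58 Å long (bond order 0.15), C9-S2 is 2.57 Å long (0.14).

At 75% of that stretch the path is not yet at its end: the energy there lies 16.6 kcal/mol above the minimum at the product end of the path. The step as a whole comes to a reaction energy of -0.3 kcal/mol in electronic energy between the minima at the two ends of the path at B3LYP-D3(BJ)/def2-SVP in the gas phase. A basis as small as def2-SVP describes oxidised sulfur poorly. This step's reaction energy is better taken from ωB97M-V/def2-TZVP, which on the same geometries gives +13.3 kcal/mol. In electronic energy the step is therefore uphill, not downhill.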